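The forecaster pictured a bicyclic lactone on seeing the structures. I write the step out as drawn: `CS[C:1]1=[CH:6][C@@H:11]2[C:4](=O)[O:2][C@H:7]1[CH:8]=[C:9]2C(F)(F)F>>O=[C:4]=[O:2].CS[c:1]1[cH:7][cH:8][c:9](C(F)(F)F)[cH:11][cH:6]1`. As drawn, from left to right, this step is a retro-Diels-Alder loss of carbon dioxide from the bicyclic adduct of a 2-pyrone and an alkyne.

I read the labels before anything else. C11 and C7 are the bridgeheads. C4 carries the carbonyl oxygen, and O2 ties C4 to C7. C1 is double-bonded to C6, and C8 is double-bonded to C9. The methylthio group stands on C1. The trifluoromethyl group stands on C9. Two bonds break, C11-C4 and C7-O2. On the right stand carbon dioxide and a benzene ring bearing both groups. I fix that drawing and go on.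

Now I go through the forecaster's reasoning, before I touch a number. The forecaster pictured the lactone bridge leaving as carbon dioxide in one concerted event. It pictured the six remaining carbons collapsing into a benzene ring. The forecaster reasoned that the driving force would be enormous. It reasoned that the transition state should come before the midpoint of bond breaking. The forecaster argued that the breaking bonds should still be stretched well past normal single-bond lengths. It concluded that the transition state would be central.

The forecaster judged C7-O2 to be the weaker partner. It reasoned that the sulfur on C1 should help C7 carry positive character, which is probably mistaken: C1 is the middle carbon of the C7-C1-C6 allyl unit, where sulfur cannot stabilise that charge by resonance. The forecaster thought the carbonyl at C4 would absorb the negative character on O2. It expected no such help for C11-C4 from the carbon bearing the trifluoromethyl group. The forecaster expected C7-O2 to stand clearly longer than C11-C4 at the saddle point.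

The forecaster expected the gain of the benzene ring to ease the barrier. It expected the pairing of methylthio and trifluoromethyl groups to ease it a little further.

Now I leave the drawing for the calculation. The saddle point has a single imaginary frequency of 622i cm-1. C11-C4 makes up 51% of the stretching of the two breaking bonds in the imaginary mode, and C7-O2 makes up 49% of the stretching of the two breaking bonds in the imaginary mode.

I start with C11-C4. The optimised structures give a C11-C4 distance of 1.55 Å at the reactant end of the path and a C11-C4 distance of 1.77 Å at the transition state. The forecast of 2.02 Å for C11-C4 came out 0.25 Å too long.

I go on to C7-O2. The calculation has a C7-O2 distance of 1.45 Å at the reactant end of the path and a C7-O2 distance of 1.93 Å at the transition state. The forecast of 2.20 Å for C7-O2 came out 0.27 Å too long.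

I fix my terms for the next stretch. By bond order is meant the Wiberg bond order in the IAO basis, by charge the IAO charge, at B3LYP-D3(BJ)/def2-SVP. At the saddle point I read C11-C4 with a bond order of 0.62 at the transition state and C7-O2 with a bond order of 0.45. The departing unit has O2-C4 with a bond order of 1.41. In the ring I find C9-C8 with a bond order of 1.65, C6-C1 with a bond order of 1.62 and C8-C7 with a bond order of 1.18.

I turn to the progress of the two breaking bonds. C11-C4 stands at 31% of its change in bond order, and C7-O2 stands at 51% of its change in bond order. The two breaking bonds have made 41% of their change in bond order on average. The saddle point carries a synchronicity of 0.77 at the transition state. At the transition state, C11-C4 is less advanced than C7-O2. The path has a single stage. The blind forecast that the transition state would be central holds: the transition state is central.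

Energies come last. Barriers are counted from the reactant at its lowest located minimum; unless something else is named they are given in enthalpy, in the gas phase, at ωB97M-V/def2-TZVP//B3LYP-D3(BJ)/def2-SVP. The whole step carries a -43.7 kcal/mol reaction energy in enthalpy between the separate, relaxed molecules of the two sides at ωB97M-V/def2-TZVP//B3LYP-D3(BJ)/def2-SVP in the gas phase.

I check two continuum media next. Going from the gas phase to the SMD (solvation model based on density) continuum model of toluene at B3LYP-D3(BJ)/def2-SVP, in electronic energy, moves the barrier, counted from the reactant at its lowest located minimum, by 0.5 kcal/mol, which counts as about the same. Going from the gas phase to the SMD (solvation model based on density) continuum model of acetonitrile at B3LYP-D3(BJ)/def2-SVP, in electronic energy, moves the barrier, counted from the reactant at its lowest located minimum, by 0.9 kcal/mol, which counts as about the same.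

One question remains: how high is the climb? Keeping the structures of the saddle point and of the minima on both sides as B3LYP-D3(BJ)/def2-SVP gave them, the barrier in enthalpy above the reactant at its lowest located minimum in the gas phase is 16.1 kcal/mol at B3LYP-D3(BJ)/def2-SVP, 15.2 kcal/mol at B3LYP-D3(BJ)/6-31G(d), 14.6 kcal/mol at B3LYP-D3(BJ)/def2-TZVP, 20.0 kcal/mol at PBE0-D3(BJ)/def2-SVP and 21.3 kcal/mol at ωB97M-V/def2-TZVP. The blind forecast of 27.0 kcal/mol for the barrier in enthalpy above the reactant at its lowest located minimum at ωB97M-V/def2-TZVP//B3LYP-D3(BJ)/def2-SVP in the gas phase came out 5.7 kcal/mol too high.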